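`CO[c:7]1o[cH:1][cH:4][cH:8]1.C/[CH:9]=[CH:2]/C=O`

Six atoms make up the ring in which the bonds change: C7, C8, C4 and C1 of the furan `COc1ccco1`, and C2 and C9 of the enal `C/C=C/C=O`. Written with labels, the step is `CO[c:7]1o[cH:1][cH:4][cH:8]1.C/[CH:9]=[CH:2]/C=O>>CO[C@@:7]12O[C@@H:1]([CH:4]=[CH:8]1)[C@H:2](C=O)[C@H:9]2C`. Two bonds form, C7-C9 at the carbon that bears the methoxy group and C1-C2 at the carbon next to the aldehyde group. Within the furan, C7-C8 drops to a single bond, C4-C1 drops to a single bond, and C8-C4 rises to a double bond; in the enal, C9-C2 drops to a single bond. The product `CO[C@:7]12[CH:8]=[CH:4][C@H:1](O1)[C@H:2](C=O)[C@H:9]2C` keeps the ring oxygen as a bridge between C7 and C1. The saddle point treated in this discussion is the exo one, with the enal s-cis.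

How high is the barrier of this step, and how does the answer depend on the kind of energy in which it is quoted? A convention has to be fixed beforehand: barriers are counted from the separated molecules; unless something else is named they are given in electronic energy, in the gas phase, at ωB97M-V/def2-TZVP//B3LYP-D3(BJ)/def2-SVP.

On that footing the saddle point has a barrier of 20.0 kcal/mol in electronic energy above the separated molecules at ωB97M-V/def2-TZVP//B3LYP-D3(BJ)/def2-SVP in the gas phase. What does the vibrational ground state add? According to the frequency calculation, going from electronic energy to electronic energy with zero-point energy at B3LYP-D3(BJ)/def2-SVP in the gas phase raises the barrier, counted from the separated molecules, by 1.5 kcal/mol. Thermal terms come next, and going from electronic energy to enthalpy at B3LYP-D3(BJ)/def2-SVP in the gas phase moves the barrier, counted from the separated molecules, by 0.6 kcal/mol, which counts as about the same. What happens once two separate molecules are counted against one saddle point in free energy? The harmonic treatment yields a barrier of 35.2 kcal/mol in free energy (harmonic, 1 atm) above the separated molecules at ωB97M-V/def2-TZVP//B3LYP-D3(BJ)/def2-SVP in the gas phase.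

With the low modes treated after Grimme, the calculation returns a barrier of 35.4 kcal/mol in free energy (low modes after Grimme, 1 atm) above the separated molecules at ωB97M-V/def2-TZVP//B3LYP-D3(BJ)/def2-SVP in the gas phase. What does that treatment do? Each vibration receives an entropy lying between that of a harmonic oscillator and that of a free rotor, closer to the rotor the softer the vibration is, and every contribution other than the entropy stays as the harmonic picture has it.

One choice remains, the standard state to which the free energy refers. Changing the standard state leads to a barrier of 33.5 kcal/mol in free energy (low modes after Grimme, 1 M) above the separated molecules at ωB97M-V/def2-TZVP//B3LYP-D3(BJ)/def2-SVP in the gas phase.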